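`CC(=O)OC[C:5]1([C:8](=[O:6])[N-:2][Br:1])CC1`

Trust nothing yet; read the drawing. The anion holds a three-membered carbon ring. One ring carbon, C5, carries two groups: a methylene bearing an ester group, and the carbonyl carbon C8. C8 has O6 as its carbonyl oxygen and is bonded to N2. N2 carries the formal negative charge and holds Br1. The ester group keeps all its bonds as drawn.

The reaction as drawn is `CC(=O)OC[C:5]1([C:8](=[O:6])[N-:2][Br:1])CC1>>CC(=O)OC[C:5]1([N:2]=[C:8]=[O:6])CC1.[Br-:1]`. As drawn, from left to right, this step is a Hofmann rearrangement of an N-haloamide anion to an isocyanate and a halide ion.

Compare the two sides atom by atom. On the right N2 is bonded to C5, so C5-N2 forms. C8 has parted from C5, so C5-C8 breaks. Br1 stands alone as bromide, so N2-Br1 breaks. C8-N2 rises to a double bond, and the right-hand side shows C8 between N2 and O6. The three-membered ring is drawn intact on both sides. The drawing stops there: it gives no energy and no sequence. Before any number, the terms must be plain. Here the level is B3LYP-D3(BJ)/ma-def2-SVP (with p functions on hydrogen) in a conductor-like polarizable continuum model of water, energies are told in electronic energy and a barrier is measured from the minimum at the reactant end of the path, save where something else is named; the geometries were optimised in that medium too. By bond order is meant the Wiberg bond order in the IAO basis, by charge the IAO charge.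

How far is N2 from C5, and how long is N2-Br1, at the first point worth inspecting? At 4% of the stretch of the path in which the bonds change, the electronic energy at B3LYP-D3(BJ)/ma-def2-SVP (with p functions on hydrogen) in a conductor-like polarizable continuum model of water is 6.2 kcal/mol above the minimum at the reactant end of the path, with C5-N2 at 2.32 Å (bond order 0.05), C5-C8 at 1.57 Å (0.86), N2-Br1 at 2.18 Å (0.81).

Where, then, does the transition state lie? The transition state lies at 36% of the stretch of the path in which the bonds change. Is that percentage the only measure of its place? Judged by how far the bond changes have come at the transition state, 43% on average (under 40% early, over 60% late), the transition state is central; the per cent of the stretch says where it lies on the way, which is another measure.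

How high does the energy stand at that saddle point? The calculation gives a barrier of 15.4 kcal/mol at B3LYP-D3(BJ)/ma-def2-SVP (with p functions on hydrogen) in a conductor-like polarizable continuum model of water, in electronic energy, above the minimum at the reactant end of the path. Beside it stands a barrier of 18.6 kcal/mol at ωB97M-V/def2-TZVP//B3LYP-D3(BJ)/ma-def2-SVP (with p functions on hydrogen) in a conductor-like polarizable continuum model of water, in electronic energy, above the minimum at the reactant end of the path.

How does N2-Br1 compare with the two carbon bonds at that point? N2-Br1 is further along than C5-N2 at the transition state. Likewise, at the transition state, N2-Br1 is further along than C5-C8.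

Do the three bonds change together or one after the other? Along the path N2-Br1 changes before C5-N2, and along the path C5-C8 lags behind N2-Br1. Along the path C5-C8 and C5-N2 change together. Along the path the bonds change in one stage.

Where exactly on the stretch is N2-Br1 half changed? N2-Br1 is half changed at 29% of the stretch of the path in which the bonds change. And the two bonds at C5? C5-C8 is half changed at 46% of that stretch, and C5-N2 is half changed at 50% of that stretch.

What is left of N2-Br1 and C5-C8 further on, and how short has C5-N2 become? At 75% of the stretch of the path in which the bonds change, the electronic energy at B3LYP-D3(BJ)/ma-def2-SVP (with p functions on hydrogen) in a conductor-like polarizable continuum model of water is 13.6 kcal/mol below the minimum at the reactant end of the path, with C5-N2 at 1.57 Å (bond order 0.80), C5-C8 at 1.99 Å (0.13), N2-Br1 at 2.99 Å (0.01). At 75% of that stretch the path is not yet at its end: the energy there lies 29.6 kcal/mol above the minimum at the product end of the path. The step carries a reaction energy of -43.2 kcal/mol at B3LYP-D3(BJ)/ma-def2-SVP (with p functions on hydrogen) in a conductor-like polarizable continuum model of water, in electronic energy, between the minima at the two ends of the path.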